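The forecaster could see the drawn structures, the list of bonds that change, the level and the medium; it could see no computed number of any kind. The reaction as drawn is `C=[N:8][CH:1](N)[CH:3](N)[CH:5]=C>>N/[CH:1]=[CH:3]\N.C=[N:8][CH:5]=C`.

Read off the drawing, the starting molecule `C=[CH:5][CH:3](N)[CH:1](N)[N:8]=C` is an open chain. C1 and C3 are neighbours, and each carries an amino group. C1 is also joined to N8, which has a double bond to a methylene end. C3 is also joined to C5, which has a double bond to a second methylene end. C3-C5 breaks and C1-N8 breaks, while C5-N8 forms and C1-C3 rises to a double bond. Two molecules come out: `N/[CH:1]=[CH:3]\N`, with its double bond between C1 and C3, and `C=[CH:5][N:8]=C`, in which N8 is bonded to C5. At the transition state the reacting atoms form a ring of four atoms.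

From this the forecaster reasoned that the step is a four-centre fragmentation, formally the reverse of a two-plus-two addition of the C5-N8 single bond across a carbon-carbon double bond. It argued that such a process should be forbidden in its purely concerted form and should therefore be hard to pass. The forecaster expected polarization to rescue the step. It reasoned that C1-N8 would stretch with the electron pair going to nitrogen, and that the amino group on C1 would stabilize the cationic centre left behind. It reasoned that the amino group on C3 would push electrons toward C5 as C3-C5 lengthened, so that C5 would approach the anionic N8. The forecaster inferred a concerted transition state with strong charge separation, with C1-N8 leading and C5-N8 trailing. Two bonds would have to break before the new bond and the new double bond paid anything back, and that should keep a real price on the step. The forecaster expected C1-N8 to be clearly stretched at the transition state since it leads. It expected C5-N8 to close late and so to stand longer there than C1-N8. It concluded that the transition state should sit central on the path.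

Now to the energies. On these, energies are given in electronic energy at ωB97M-V/def2-TZVP//B3LYP-D3(BJ)/def2-SVP in the gas phase, unless something else is named, and a barrier is counted from the minimum at the reactant end of the path. The calculation gives a barrier of 69.2 kcal/mol in electronic energy above the minimum at the reactant end of the path at ωB97M-V/def2-TZVP//B3LYP-D3(BJ)/def2-SVP in the gas phase. The blind forecast of 39.0 kcal/mol for the barrier in electronic energy above the minimum at the reactant end of the path at ωB97M-V/def2-TZVP//B3LYP-D3(BJ)/def2-SVP in the gas phase was 30.2 kcal/mol too low. The step as a whole comes with a reaction energy in electronic energy between the minima at the two ends of the path at ωB97M-V/def2-TZVP//B3LYP-D3(BJ)/def2-SVP in the gas phase that comes to 13.1 kcal/mol.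

Next come the bonds at the saddle point. For the bond that forms, the path ends with C5-N8 at 1.40 Å at the product end of the path and passes through C5-N8 at 1.49 Å at the transition state. The forecast of 2.25 Å for C5-N8 was 0.76 Å too long. The breaking bond to N8 starts with C1-N8 at 1.46 Å at the reactant end of the path and passes through C1-N8 at 1.56 Å at the transition state. The forecast of 2.10 Å for C1-N8 was 0.54 Å too long. The other breaking bond starts with C3-C5 at 1.51 Å at the reactant end of the path and passes through C3-C5 at 1.98 Å at the transition state. The motion across the saddle point has a single imaginary frequency of 443i cm-1, and of the stretching of the three forming and breaking bonds in the imaginary mode, C3-C5 makes up 94%.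

How far each bond has come is the next question, and here bond orders are Wiberg bond orders in the IAO basis and charges are IAO charges, at B3LYP-D3(BJ)/def2-SVP. The optimised structure carries a C5-N8 bond order of 0.90 at the transition state, a C3-C5 bond order of 0.46 and a C1-N8 bond order of 0.79. Between the two carbons that bear the amino groups there is a C1-C3 bond order of 1.02. In terms of progress, C5-N8 has covered 81% of the way to its product bond order. C3-C5 has covered 54% of the way to its product bond order, and C1-N8 has covered 19% of the way to its product bond order. At the transition state, C5-N8 is further along than C3-C5, and C3-C5 is further along than C1-N8 at the transition state. The blind forecast that C1-N8 would lead, with C5-N8 trailing and standing longer, does not hold. Along the path the bonds change in one stage. The three forming and breaking bonds have made 52% of their change in bond order on average at the transition state. As to where the saddle point sits, the blind forecast that the transition state would be central holds: this is a central transition state.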